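`CC[S@@H+:8][Si-:9](c1cccnc1)c1cccnc1`

Look at the atoms that matter before you look at any number. S8 carries an ethyl group, a hydrogen, H8, and a bond to Si9, and it bears a formal plus charge. Si9 carries two pyridine rings, each joined through a ring carbon, and it bears the formal minus charge. Here is the step: `CC[S@@H+:8][Si-:9](c1cccnc1)c1cccnc1>>CC[S:8][SiH:9](c1cccnc1)c1cccnc1`. As drawn, from left to right, this step is a shift of a hydrogen from sulfur to silicon in the Lewis adduct of a silylene with a single thiol molecule, the second half of the insertion into the S-H bond, computed in the gas phase. What has to change? The S8-H8 bond breaks and the Si9-H8 bond forms, so H8 passes between two atoms that are bonded to each other on both sides of the arrow. On the right, both formal charges are gone.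

That leaves you two questions. How high is the barrier for this step? And what number does each level of theory give for it? The saddle point and the minima on both sides were optimised at B3LYP-D3(BJ)/def2-SVP; every other level you meet here is a single point on those geometries.

What follows is electronic energy at B3LYP-D3(BJ)/def2-SVP in the gas phase, with each barrier counted from the reactant at its lowest located minimum, wherever nothing else is named.

So what does the geometry's own level give? This step has a barrier of 14.9 kcal/mol above the reactant at its lowest located minimum, in electronic energy at B3LYP-D3(BJ)/def2-SVP in the gas phase. And the far end of the step? There the calculation finds a reaction energy of -46.1 kcal/mol between the reactant and the product, each at its lowest located minimum, in electronic energy at B3LYP-D3(BJ)/def2-SVP in the gas phase.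

Now the other levels, one at a time. What do you get from another functional on the same basis set? Take PBE0-D3(BJ)/def2-SVP. The step now has a barrier of 13.7 kcal/mol above the reactant at its lowest located minimum, in electronic energy at PBE0-D3(BJ)/def2-SVP//B3LYP-D3(BJ)/def2-SVP in the gas phase. Its far end comes with a reaction energy of -47.5 kcal/mol between the reactant and the product, each at its lowest located minimum, in electronic energy at PBE0-D3(BJ)/def2-SVP//B3LYP-D3(BJ)/def2-SVP in the gas phase. With B3LYP-D3(BJ)/def2-SVP as the reference, PBE0-D3(BJ)/def2-SVP//B3LYP-D3(BJ)/def2-SVP gives a barrier, counted from the reactant at its lowest located minimum, that is 1.2 kcal/mol lower, in electronic energy in the gas phase.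

Next, one functional on two basis sets, beginning with M06-2X/6-31G(d). Here you have a barrier of 17.8 kcal/mol above the reactant at its lowest located minimum, in electronic energy at M06-2X/6-31G(d)//B3LYP-D3(BJ)/def2-SVP in the gas phase. Beside it stands a reaction energy of -48.9 kcal/mol between the reactant and the product, each at its lowest located minimum, in electronic energy at M06-2X/6-31G(d)//B3LYP-D3(BJ)/def2-SVP in the gas phase. With B3LYP-D3(BJ)/def2-SVP as the reference, M06-2X/6-31G(d)//B3LYP-D3(BJ)/def2-SVP gives a barrier, counted from the reactant at its lowest located minimum, that is 2.9 kcal/mol higher, in electronic energy in the gas phase.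

And on the second basis set, M06-2X/6-311+G(d,p)? You find a barrier of 17.6 kcal/mol above the reactant at its lowest located minimum, in electronic energy at M06-2X/6-311+G(d,p)//B3LYP-D3(BJ)/def2-SVP in the gas phase. The far end has a reaction energy of -45.9 kcal/mol between the reactant and the product, each at its lowest located minimum, in electronic energy at M06-2X/6-311+G(d,p)//B3LYP-D3(BJ)/def2-SVP in the gas phase. With B3LYP-D3(BJ)/def2-SVP as the reference, M06-2X/6-311+G(d,p)//B3LYP-D3(BJ)/def2-SVP gives a barrier, counted from the reactant at its lowest located minimum, that is 2.7 kcal/mol higher, in electronic energy in the gas phase.

One level remains, ωB97X-D/def2-TZVP. The step has a barrier of 15.4 kcal/mol above the reactant at its lowest located minimum, in electronic energy at ωB97X-D/def2-TZVP//B3LYP-D3(BJ)/def2-SVP in the gas phase. For its far end the calculation has a reaction energy of -51.4 kcal/mol between the reactant and the product, each at its lowest located minimum, in electronic energy at ωB97X-D/def2-TZVP//B3LYP-D3(BJ)/def2-SVP in the gas phase. With B3LYP-D3(BJ)/def2-SVP as the reference, ωB97X-D/def2-TZVP//B3LYP-D3(BJ)/def2-SVP moves the barrier, counted from the reactant at its lowest located minimum, by no more than 0.5 kcal/mol, in electronic energy in the gas phase: the two values count as about the same.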